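`C[CH:5]=[CH2:4].C=[C:2]=[N:1][CH2:7]O`

Two bonds have to be made in this case, C4-H7 and C5-C2, and one has to be broken, C7-H7. The partners are `C[CH:5]=[CH2:4]`, a three-carbon alkene, and `C=[C:2]=[N:1][CH2:7]O`, in which N1 stands between the cumulated carbon C2 and the carbon C7 that bears both the hydroxyl group and the hydrogen H7. The product is `C=[C:2](/[N:1]=[CH:7]\O)[CH:5](C)[CH3:4]`. Reading the drawn structures side by side, H7 leaves C7 and ends on the terminal alkene carbon C4, while the inner alkene carbon C5, the one carrying the methyl group, becomes attached to C2. Three further bonds change their order. C5-C4 drops to a single bond. C2-N1 drops to a single bond. C7-N1 rises to a double bond. The atoms involved, C2, N1, C7, H7, C4 and C5, can be traced round in a closed loop, and at the transition state the reacting atoms form a ring of six atoms.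

The drawing leaves several matters open. Where on the path does the transition state lie? How far have the three forming and breaking bonds each come there? Does the path pass through one stage or through several? And how high is the barrier?

Two conventions are needed for what comes next. Throughout, by bond order is meant the Wiberg bond order in the IAO basis. As for the energies, the level is B3LYP-D3(BJ)/def2-SVP in the gas phase and the energies are given in electronic energy, unless something else is named; a barrier is counted from the complex of the two partners.

The place to look is the top of the profile, where H7 stands between its old carbon and its new one and where C5 faces C2 across the closing side of the ring. In the calculation, 43% into the stretch of the path in which the bonds change, the electronic energy at B3LYP-D3(BJ)/def2-SVP in the gas phase stands at 30.8 kcal/mol above the complex of the two partners; C4-H7 is 1.48 Å long (bond order 0.35), C5-C2 is 2.20 Å long (0.36), C7-H7 is 1.27 Å long (0.56). On the location of the saddle point, the transition state comes at 43% of the stretch of the path in which the bonds change, and judged by how far the bond changes have come, the transition state is early. On the relative progress of the three bonds, C4-H7, C5-C2 and C7-H7 are about equally far along at the transition state. The midpoints of the individual changes can be given one by one: C7-H7 reaches half of its change at 47% of the stretch of the path in which the bonds change; C4-H7 reaches half of its change at 48% of that stretch; C5-C2 reaches half of its change at 50% of that stretch. As to the form of the profile, the path has a single stage.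

The question of the height comes next, and the computed value is a 30.8 kcal/mol barrier in electronic energy above the complex of the two partners at B3LYP-D3(BJ)/def2-SVP in the gas phase. A single-point treatment on the same geometries yields a 36.9 kcal/mol barrier in electronic energy above the complex of the two partners at ωB97M-V/def2-TZVP//B3LYP-D3(BJ)/def2-SVP in the gas phase.

What remains is the product end of the path. There the points of interest are whether H7 still has any bond order to C7, what length the new carbon-carbon link has reached, and where the energy stands relative to the starting complex. Near the end of the stretch, 97% into the stretch of the path in which the bonds change, the electronic energy at B3LYP-D3(BJ)/def2-SVP in the gas phase stands at 15.0 kcal/mol below the complex of the two partners; C4-H7 is 1.09 Å long (bond order 0.93), C5-C2 is 1.74 Å long (0.90), C7-H7 is 1.94 Å long (0.03).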